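What do the drawn structures settle before any energy is asked for? The reaction as drawn is `C[C:5]1=[N+:2]([O-:9])CCC1.CO/[CH:7]=[CH:4]/C>>CO[C@H:7]1[O:9][N:2]2CCC[C@:5]2(C)[C@@H:4]1C`. On the left stands a five-membered ring in which C5 carries a methyl group and is double-bonded to N2; N2 bears a formal positive charge and carries O9, which bears a formal negative charge. Beside it stands an alkene whose C7 carries a methoxy group and whose C4 carries a methyl group.

As drawn, from left to right, this step is a 1,3-dipolar cycloaddition of a nitrone to an alkene.

Which bonds have to change? C5-C4 forms and O9-C7 forms, while C5-N2 drops to a single bond and C4-C7 drops to a single bond. The product holds a new five-membered ring through O9, N2, C5, C4 and C7, with the methoxy group still on C7 and the methyl group still on C4.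

The structures end there, and a sceptic needs to know where the energies come from. The saddle point and the minima on both sides were optimised at B3LYP-D3(BJ)/def2-SVP. This saddle point is the endo one with respect to the methyl group on C4 (the methoxy group lies exo), and at it the reacting atoms form a ring of five atoms. Endo and exo go by the alkene's methyl group here, and not by its ether group. How high is the barrier on these structures? What does the whole step release or cost? And how much of each answer belongs to the level that is used?

What follows is electronic energy at B3LYP-D3(BJ)/def2-SVP in the gas phase, with each barrier counted from the separated molecules, wherever nothing else is named. The step has a barrier of 9.9 kcal/mol at B3LYP-D3(BJ)/def2-SVP in the gas phase, in electronic energy, above the separated molecules. The same structures yield a -27.4 kcal/mol reaction energy at B3LYP-D3(BJ)/def2-SVP in the gas phase, in electronic energy, between the separate, relaxed molecules of the two sides.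

Now keep the structures and the functional's name, and change the basis set: what comes out? A single point on those structures brings a barrier of 15.5 kcal/mol at B3LYP-D3(BJ)/def2-TZVP//B3LYP-D3(BJ)/def2-SVP in the gas phase, in electronic energy, above the separated molecules. For the whole step the same single point brings a -20.3 kcal/mol reaction energy at B3LYP-D3(BJ)/def2-TZVP//B3LYP-D3(BJ)/def2-SVP in the gas phase, in electronic energy, between the separate, relaxed molecules of the two sides. How large is the shift in the barrier, and in which direction? Set against B3LYP-D3(BJ)/def2-SVP, B3LYP-D3(BJ)/def2-TZVP//B3LYP-D3(BJ)/def2-SVP raises the barrier, counted from the separated molecules, by 5.6 kcal/mol; both barriers are in electronic energy in the gas phase.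

What remains to test is a change of functional and basis set at once, again on the same structures. This second single point brings a barrier of 14.7 kcal/mol at ωB97X-D/6-311+G(d,p)//B3LYP-D3(BJ)/def2-SVP in the gas phase, in electronic energy, above the separated molecules. For the whole step it brings a -30.2 kcal/mol reaction energy at ωB97X-D/6-311+G(d,p)//B3LYP-D3(BJ)/def2-SVP in the gas phase, in electronic energy, between the separate, relaxed molecules of the two sides. And the shift in the barrier here? Set against B3LYP-D3(BJ)/def2-SVP, ωB97X-D/6-311+G(d,p)//B3LYP-D3(BJ)/def2-SVP raises the barrier, counted from the separated molecules, by 4.8 kcal/mol; both barriers are in electronic energy in the gas phase.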